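Student: Can you take me through this reaction, from the drawing to the energies?

Tutor: Gladly. Start with the anion on the left, `COc1cccc([CH2:8][C:5](=[O:3])[N-:4][Cl:2])c1`. N4 carries the formal negative charge and has two neighbours: the chlorine Cl2 and the carbonyl carbon C5, which holds O3 by a double bond. C5 has the methylene carbon C8 on its other side, and C8 is attached to a benzene ring that also bears a methoxy group. That ring and its methoxy group appear unchanged on both sides of the arrow. On the right stand `COc1cccc([CH2:8][N:4]=[C:5]=[O:3])c1` and `[Cl-:2]`. There C8 is bonded to N4, N4 is doubly bonded to C5, and C5 is doubly bonded to O3; the chlorine has left as a chloride ion, which now carries the negative charge.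

Compare the two sides. C8-N4 forms; C8-C5 breaks; N4-Cl2 breaks. C5-N4 rises to a double bond. C8 has changed its partner from C5 to N4, and C5 now has N4 and O3 as its only neighbours. The step drawn here, read from left to right, is a Hofmann rearrangement of an N-haloamide anion to an isocyanate and a halide ion.

Now for the path itself: energies are given in electronic energy at B3LYP-D3(BJ)/ma-def2-SVP (with p functions on hydrogen) in a conductor-like polarizable continuum model of water, unless something else is named, and a barrier is counted from the minimum at the reactant end of the path; the geometries were optimised in that medium too. Bond orders are Wiberg bond orders in the IAO basis and charges are IAO charges. Watch C8, N4 and Cl2 from the reactant end of the path: 2% into the stretch of the path in which the bonds change, the electronic energy at B3LYP-D3(BJ)/ma-def2-SVP (with p functions on hydrogen) in a conductor-like polarizable continuum model of water stands at 4.5 kcal/mol above the minimum at the reactant end of the path; C8-N4 is 2.33 Å long (bond order 0.04), C8-C5 is 1.58 Å long (0.87), N4-Cl2 is 2.00 Å long (0.82).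

With N4, C5 and C8 as the atoms to watch, where does the transition state lie? The transition state comes at 35% of the stretch of the path in which the bonds change. How high is the barrier on the way to breaking N4-Cl2 and C8-C5? The calculation gives a barrier of 13.7 kcal/mol in electronic energy above the minimum at the reactant end of the path at B3LYP-D3(BJ)/ma-def2-SVP (with p functions on hydrogen) in a conductor-like polarizable continuum model of water. Beside it stands a barrier of 21.5 kcal/mol in electronic energy above the minimum at the reactant end of the path at ωB97M-V/def2-TZVP//B3LYP-D3(BJ)/ma-def2-SVP (with p functions on hydrogen) in a conductor-like polarizable continuum model of water.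

How far have C8-N4, C8-C5 and N4-Cl2 come at that transition state? The three forming and breaking bonds have made 43% of their change in bond order at the transition state, on average: by that measure (under 40% early, over 60% late) it is central; where it lies on the way, in per cent of the stretch, is another measure. How does N4-Cl2 stand against C8-N4 and C8-C5 there? At the transition state, N4-Cl2 is further along than C8-N4, and at the transition state, C8-C5 is less advanced than N4-Cl2. Do N4-Cl2 and C8-N4 change together or one after the other? Along the path N4-Cl2 changes before C8-N4.

Now turn to C8-N4 and N4-Cl2 again, with C8-C5 beside them: 49% into the stretch of the path in which the bonds change, the electronic energy at B3LYP-D3(BJ)/ma-def2-SVP (with p functions on hydrogen) in a conductor-like polarizable continuum model of water stands at 9.7 kcal/mol above the minimum at the reactant end of the path; C8-N4 is 2.03 Å long (bond order 0.41), C8-C5 is 1.90 Å long (0.34), N4-Cl2 is 2.59 Å long (0.11). At 49% of that stretch the path is not yet at its end: the energy there lies 53.0 kcal/mol above the minimum at the product end of the path. The calculation sets the whole step at a -43.3 kcal/mol reaction energy in electronic energy between the minima at the two ends of the path at B3LYP-D3(BJ)/ma-def2-SVP (with p functions on hydrogen) in a conductor-like polarizable continuum model of water. With the geometries unchanged, a better level, ωB97M-V/def2-TZVP, gives this step a reaction energy of -36.1 kcal/mol.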